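`CC[C:8]1([O:7]C(C)C)[N:6]=[N:4]1`

Let us start at the board with what is drawn, and take our time over it. The reactant holds a three-membered ring made of one carbon and two nitrogens joined by a double bond. The ring carbon C8 carries no hydrogen. An ethyl group sits on it, and so does the oxygen O7, which bears an isopropyl group. The nitrogens N6 and N4 carry nothing beyond the ring. Here is the reaction as drawn: `CC[C:8]1([O:7]C(C)C)[N:6]=[N:4]1>>CC[C:8][O:7]C(C)C.[N:6]#[N:4]`

The step drawn here, read from left to right, is a loss of dinitrogen from a diazirine to a carbene.

Reading across the arrow, C8-N6 and C8-N4 break, and no new bond forms between atoms. N6-N4 rises to a triple bond and leaves as dinitrogen. C8 keeps the ethyl group and O7, and nothing else. That much the drawing tells us. The rest stays open. How high is the climb to the saddle point? From which minimum do we count it? Does the number move when the geometries stay put and the level changes? And what does a surrounding continuum do to it?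

Before any energy goes on the board, the level is ωB97M-V/def2-TZVP//B3LYP-D3(BJ)/def2-SVP in the gas phase, the energies are given in electronic energy and a barrier is counted from the reactant at its lowest located minimum, unless something else is named. Counted that way, the step costs a 30.3 kcal/mol barrier at ωB97M-V/def2-TZVP//B3LYP-D3(BJ)/def2-SVP in the gas phase, in electronic energy, above the reactant at its lowest located minimum.

Now the zero. The path itself begins at a minimum of its own, and we can start the count there too. From that starting point, the step has a 29.5 kcal/mol barrier at ωB97M-V/def2-TZVP//B3LYP-D3(BJ)/def2-SVP in the gas phase, in electronic energy, above the minimum at the reactant end of the path.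

Next we hold the structures fixed and vary the level. What does each one give for the same saddle point? With the saddle point and the minima on both sides kept as optimised at B3LYP-D3(BJ)/def2-SVP, the barrier in electronic energy above the reactant at its lowest located minimum in the gas phase comes to 28.4 kcal/mol at B3LYP-D3(BJ)/def2-SVP, 27.0 kcal/mol at B3LYP/6-31G(d), 32.3 kcal/mol at M06-2X/def2-TZVP, 31.6 kcal/mol at ωB97X-D/6-311+G(d,p) and 30.3 kcal/mol at ωB97M-V/def2-TZVP.

We can also set each level against the one that produced the geometries. For the first of them, from B3LYP-D3(BJ)/def2-SVP to B3LYP/6-31G(d)//B3LYP-D3(BJ)/def2-SVP the barrier, counted from the reactant at its lowest located minimum, falls by 1.4 kcal/mol; both barriers are in electronic energy in the gas phase. Turning to the next, from B3LYP-D3(BJ)/def2-SVP to M06-2X/def2-TZVP//B3LYP-D3(BJ)/def2-SVP the barrier, counted from the reactant at its lowest located minimum, rises by 3.9 kcal/mol; both barriers are in electronic energy in the gas phase. For the third, from B3LYP-D3(BJ)/def2-SVP to ωB97X-D/6-311+G(d,p)//B3LYP-D3(BJ)/def2-SVP the barrier, counted from the reactant at its lowest located minimum, rises by 3.2 kcal/mol; both barriers are in electronic energy in the gas phase.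

Last comes the medium, with two solvents and two continuum models for each. Taking toluene, the barrier, counted from the reactant at its lowest located minimum, moves by 0.6 kcal/mol on the way from the gas phase into a conductor-like polarizable continuum model of toluene, at B3LYP-D3(BJ)/def2-SVP, in electronic energy: the two values count as about the same. With the second model, the barrier, counted from the reactant at its lowest located minimum, moves by 0.5 kcal/mol on the way from the gas phase into the SMD (solvation model based on density) continuum model of toluene, at B3LYP-D3(BJ)/def2-SVP, in electronic energy: the two values count as about the same. Turning to acetonitrile, the barrier, counted from the reactant at its lowest located minimum, falls by 1.2 kcal/mol on the way from the gas phase into a conductor-like polarizable continuum model of acetonitrile, at B3LYP-D3(BJ)/def2-SVP, in electronic energy. Its second model gives the companion figure: the barrier, counted from the reactant at its lowest located minimum, falls by 1.1 kcal/mol on the way from the gas phase into the SMD (solvation model based on density) continuum model of acetonitrile, at B3LYP-D3(BJ)/def2-SVP, in electronic energy.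

Where does the step lead? It leads to the carbene `CC[C]OC(C)C` and dinitrogen `N#N`. The step has a 2.3 kcal/mol reaction energy at B3LYP-D3(BJ)/def2-SVP in the gas phase, in electronic energy, between the minima at the two ends of the path. The step also has a -2.7 kcal/mol reaction energy at ωB97M-V/def2-TZVP//B3LYP-D3(BJ)/def2-SVP in the gas phase, in electronic energy, between the minima at the two ends of the path.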